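The methyl member: `C[CH:2]=[N+:4]=[N-:8].CCC[C:3]#[N:6]>>CCC[C:3]1=[N:6][N:8]=[N:4][C@@H:2]1C`. The acetyl member: `CC(=O)[CH:2]=[N+:4]=[N-:8].CCC[C:3]#[N:6]>>CCC[C:3]1=[N:6][N:8]=[N:4][C@H:2]1C(C)=O`. Taken from left to right as drawn, each of the two reactions is a 1,3-dipolar cycloaddition of a diazo compound to a cyano group.

In both members the partner that carries the cyano group is the same molecule, with a propyl chain on C3 and a triple bond from C3 to N6. The other molecule on the left-hand side is a diazo compound: C2 bears one hydrogen, double bonds run from C2 through N4 to N8, N4 has a formal positive charge and N8 a formal negative charge. The right-hand side of each member is one molecule with a five-membered ring, whose atoms run C2, C3, N6, N8, N4 and back to C2. Two bonds are new there, C2-C3 and N8-N6. No pair of atoms bonded on the left-hand side has lost its bond. C2-N4 drops to a single bond, C3-N6 is a double bond on the right-hand side, and both formal charges are gone. The one group that is changed is the substituent on C2: a methyl group in the methyl member, and in the acetyl member an acetyl group, attached through its carbonyl carbon. On each side this group sits directly on C2, an atom whose bonds change.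

Which member has the lower, that is the more negative, reaction energy is said only for differences above 1.0 kcal/mol; the structures of reactants and products were optimised once, at B3LYP-D3(BJ)/def2-SVP, and their harmonic frequencies come from that level too; only the kind of energy changes; level and medium stay B3LYP-D3(BJ)/def2-SVP and the gas phase; either member's reaction energy is a difference between the separate, relaxed molecules of the two sides: right-hand side less left-hand side; the conditions behind a free energy are an ideal gas at 1 atm for each molecule, and 298.15 K; where two molecules become one, the free motion of two is traded for vibration in one, and the entropy so lost puts the reaction energy in free energy above the electronic one. The reaction energies in electronic energy are -12.5 kcal/mol (the methyl member) and -3.7 kcal/mol (the acetyl member); the difference comes to 8.8 kcal/mol, and the lower value belongs to the methyl member. In free energy the reaction energy of the methyl member is 4.9 kcal/mol and that of the acetyl member 12.7 kcal/mol; the methyl member's reaction energy is the lower of the two, by 7.8 kcal/mol. Run the acetyl member's reaction forwards and the methyl member's backwards, on paper: the energy of that exchange is the acetyl member's reaction energy less the methyl member's. From electronic energy to free energy, +17.4 kcal/mol is the shift of the methyl member's reaction energy and +16.4 kcal/mol that of the acetyl member's; the difference was +8.8 kcal/mol and becomes +7.8 kcal/mol: a change of 1.0 kcal/mol. For this class the count runs over 50 pairs, which draw on 40 reactions: 0.5 kcal/mol is the median size of a difference's change, 17.0 kcal/mol that of a reaction energy's shift; in eight pairs out of ten the change is 1.3 kcal/mol or less; for the 41 pairs that can be ranked in electronic energy, the ranking in free energy is the same in 31, reversed in none and too close to call in 10; the pairs counted for the class include this pair. If a pair is a new one of this class, the difference in electronic energy is kept as the estimate in free energy, with 1.3 kcal/mol either way covering eight cases out of ten; the lower member stays the lower in 31 of 41 pairs that can be ranked; one reaction energy alone shifts by 17.0 kcal/mol in the median, at least double the 0.5 kcal/mol of a difference; agreement between the two settings is counted; the accuracy of the harmonic treatment is a separate matter. This pair's own difference changes by 1.0 kcal/mol between the two settings, within the rule's 1.3 kcal/mol; and the methyl member keeps the lower reaction energy from electronic energy to free energy.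

How often such an estimate holds was counted on some computed cases of the class; for further cases it may hold less often.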